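`C[C:2](=[CH2:9])[C-:4](c1ccccc1)[N+:3](C)=[CH2:8]>>C[C:2]1=[C:4](c2ccccc2)[N:3](C)[CH2:8][CH2:9]1`

`CCC[C-:4]([C:2](C)=[CH2:9])[N+:3](C)=[CH2:8]>>CCC[C:4]1=[C:2](C)[CH2:9][CH2:8][N:3]1C`

Read from left to right, both reactions drawn here are of one class: each is a 1,5-electrocyclisation of a C-vinyl azomethine ylide.

The two structures differ at one position: the group on C4 is a phenyl ring in the phenyl member and an unbranched propyl chain in the propyl member. The rest of the drawing is shared. Each reactant is an open-chain molecule, neutral overall, with two formal charges: a negative one on C4 and a positive one on N3. N3 bears a methyl group and is double-bonded to the methylene carbon C8. C4 is also bonded to C2, which bears a methyl group and is double-bonded to the methylene carbon C9. In both members C8-C9 forms, and it is the one new bond; no bond breaks outright. N3-C8 drops to a single bond, C2-C9 drops to a single bond, and C4-C2 rises to a double bond. The varied group stands on C4, which has no share in the new bond: C4 is one end of C4-C2, and its neighbours N3 and C2 are bonded to C8 and C9. Each product is a neutral dihydropyrrole, with a five-membered ring and no formal charges. The ring atoms are N3, C4, C2, C9 and C8.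

Electronic energy and the gas phase apply to every barrier here; the energies at both levels rest on the geometries optimised at B3LYP-D3(BJ)/def2-SVP; a gap is called only where it is larger than 1.0 kcal/mol; both members' barriers are counted from the reactant at its lowest located minimum. At M06-2X/def2-TZVP one finds a barrier of 11.6 kcal/mol for the phenyl member and of 10.0 kcal/mol for the propyl member: the two lie 1.6 kcal/mol apart, and the propyl member has the lower barrier. At ωB97M-V/def2-TZVP the calculation gives 9.5 kcal/mol for the phenyl member and 8.2 kcal/mol for the propyl member; between the two lies a gap of 1.3 kcal/mol, the propyl member being the lower. The barriers move by -2.1 kcal/mol for the phenyl member and by -1.8 kcal/mol for the propyl member between M06-2X/def2-TZVP and ωB97M-V/def2-TZVP; the propyl member's barrier less the phenyl member's makes a gap of -1.6 kcal/mol before the change and of -1.3 kcal/mol after, a move of 0.3 kcal/mol. With 141 pairs of 99 reactions of this class counted, 1.6 kcal/mol is the median size of a barrier's move and 0.2 kcal/mol that of a gap's; eight of ten gaps move by 0.6 kcal/mol or less; among the 70 pairs with a called gap at M06-2X/def2-TZVP the order is the same at ωB97M-V/def2-TZVP for 60, the other way round for none and too close to call for 10; the count takes in this pair too. With a further pair of the class in view, the gap at M06-2X/def2-TZVP stands for the gap at ωB97M-V/def2-TZVP, give or take 0.6 kcal/mol in eight cases of ten; against a gap's 0.2 kcal/mol, a barrier's own median move is 1.6 kcal/mol: twice as much or more; these numbers leave aside how near either level comes to the truth. With 0.3 kcal/mol, the move of this pair's gap lies within the allowance of 0.6 kcal/mol; and the order stands: the lower barrier is the propyl member's at M06-2X/def2-TZVP and at ωB97M-V/def2-TZVP.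

How often such an estimate holds was counted on some computed cases of the class; for further cases it may hold less often.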